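Note to self, start with the groups at the reacting atoms, straight off the drawing: `C[c:7]1[n:2][n:5][cH:4][n:1][n:3]1.COC(=O)O[CH:11]=[CH2:10]>>COC(=O)O[C@@H:11]1[C@@:7]2(C)[N:2]=[N:5][C@H:4]([N:1]=[N:3]2)[CH2:10]1`. The step drawn here, read from left to right, is a Diels-Alder reaction of an azine with an alkene.

The azine is a tetrazine, a six-membered ring of four nitrogens and two carbons. Its two carbons are C7 and C4, linked through N2-N5 on one side and through N3-N1 on the other. C7 carries a methyl group and C4 carries a hydrogen. Each of these carbons has two ring nitrogens as neighbours: N2 and N3 on C7, N5 and N1 on C4. The alkene is methyl vinyl carbonate. Its C11 carries one hydrogen and the oxygen of the carbonate group, and that group ends in a methoxy group. C10 is a methylene end.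

The labels give the pairing: C11 goes to C7 and C10 goes to C4. So the alkene carbon with the oxygen on it joins the ring carbon with the methyl group, and the methylene end joins the ring carbon with the hydrogen. Two bonds form, C7-C11 and C4-C10. C11-C10 drops to a single bond. In the ring, C7-N2, C7-N3, N5-C4 and N1-C4 each drop to a single bond, while N2-N5 and N3-N1 each rise to a double bond. Nothing breaks in this step.

The product is a bicycle with C7 and C4 as bridgeheads and three two-atom bridges, which gives three six-membered rings. C7 bears the methyl group, C4 its hydrogen, C11 the carbonate oxygen and a hydrogen, and C10 two hydrogens.

B3LYP-D3(BJ)/def2-SVP, gas phase, for energies, geometries and harmonic frequencies alike; in this class two molecules meet at the saddle point, and both barriers count from the separated molecules. Vibrations keep half a quantum each even at absolute zero: the zero-point energy; its change on the way to the saddle point goes into the barrier. A correction of +2.0 kcal/mol leads from 12.8 kcal/mol in electronic energy to 14.8 kcal/mol with zero-point energy. Over 223 counted reactions of the class: a median of +1.8 kcal/mol, +1.5 kcal/mol to +2.1 kcal/mol for four in five. A margin of 0.3 kcal/mol around the electronic barrier plus 1.8 kcal/mol took in at least four in five of these reactions: keep it for a further reaction. This reaction's own sum, 14.6 kcal/mol, misses the computed 14.8 kcal/mol by 0.2 kcal/mol: inside the margin.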